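`COC(=O)[N-:9]/[N+:8](C)=[N:5]/C.N#CC[CH:2]=[CH2:4]>>COC(=O)[N:9]1[N:8](C)[N:5](C)[CH2:4][C@@H:2]1CC#N`

`COC(=O)[N-:9]/[N+:8](C)=[N:5]/C.COC(=O)[CH:2]=[CH2:4]>>COC(=O)[N:9]1[N:8](C)[N:5](C)[CH2:4][C@@H:2]1C(=O)OC`

Taken from left to right as drawn, each of the two reactions is a 1,3-dipolar cycloaddition of an azimine to an alkene.

Both members start from the same azimine on the left-hand side: a chain of three nitrogens in which N5 carries a methyl group and a double bond to N8, N8 carries a methyl group and the positive charge, and N9 carries a methoxycarbonyl group and the negative charge. The second molecule on the left-hand side is in each case an alkene with one substituent, C4 being its unsubstituted methylene end and C2 the carbon that bears the substituent. The right-hand side of each reaction is one neutral molecule, a saturated five-membered ring of the atoms N9, N8, N5, C4 and C2. This ring has two bonds that the left-hand side lacks: N5-C4 and N9-C2. N5-N8 drops to a single bond, and C4-C2 drops to a single bond; the formal charges on N8 and N9 are gone. The one group that is changed sits on C2, an atom whose bonds change. In the cyanomethyl member it is bonded to C2 through its methylene carbon, with the cyano group one atom further off. In the methoxycarbonyl member it is bonded to C2 through its carbonyl carbon, and it is the same kind of group as the one on N9. On the right-hand side, C2 is the ring carbon bonded to N9 and C4, and the changed group stays on it.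

At neither level is a structure relaxed again: reactants and products stand as optimised at B3LYP-D3(BJ)/def2-SVP; the four reaction energies are electronic energies, computed for the gas phase; either member's reaction energy is a difference between the separate, relaxed molecules of the two sides: right-hand side less left-hand side; which member has the lower, that is the more negative, reaction energy is said only for differences above 1.0 kcal/mol.

At B3LYP-D3(BJ)/def2-SVP, -47.9 kcal/mol is computed as the reaction energy of the cyanomethyl member, -46.7 kcal/mol as that of the methoxycarbonyl member: a difference of 1.2 kcal/mol, and the cyanomethyl member lies lower.

The reaction energies at ωB97M-V/def2-TZVP are -48.3 kcal/mol (the cyanomethyl member) and -48.6 kcal/mol (the methoxycarbonyl member); the two differ by 0.3 kcal/mol: too close to call.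

The difference, the methoxycarbonyl member's reaction energy less the cyanomethyl member's, is itself a reaction energy: that of a formal exchange, the methoxycarbonyl member's reaction run forwards and the cyanomethyl member's run backwards.

From B3LYP-D3(BJ)/def2-SVP to ωB97M-V/def2-TZVP, -0.4 kcal/mol is the shift of the cyanomethyl member's reaction energy and -1.9 kcal/mol that of the methoxycarbonyl member's: the difference goes from +1.2 kcal/mol to -0.3 kcal/mol, a change of 1.5 kcal/mol.

For 300 counted pairs from 222 reactions of the class, a reaction energy shifts by 1.4 kcal/mol in the median, a difference by 0.8 kcal/mol (sizes only); eight in ten differences change by 1.4 kcal/mol at most; ranking is possible at B3LYP-D3(BJ)/def2-SVP for 235 pairs: at ωB97M-V/def2-TZVP the ranking comes out the same in 214, opposite in none, too close to call in 21; the pairs counted for the class include this pair.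

Given a further pair from this class, the difference at B3LYP-D3(BJ)/def2-SVP serves as the estimate at ωB97M-V/def2-TZVP, to within 1.4 kcal/mol eight times out of ten; the lower member stays the lower in 214 of 235 pairs that can be ranked; one reaction energy alone shifts by 1.4 kcal/mol in the median, more than the 0.8 kcal/mol of a difference but short of double; the 1.4 kcal/mol reflects how the differences scatter, not how accurate either level is.

The rule, applied to this pair, misses by 1.5 kcal/mol, outside the 1.4 kcal/mol allowed; at B3LYP-D3(BJ)/def2-SVP the lower reaction energy belongs to the cyanomethyl member; at ωB97M-V/def2-TZVP the call is too close.

How often such an estimate holds was counted on some computed cases of the class; for further cases it may hold less often.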